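Which bonds have to be made and broken in `[CH3:9][OH:8].C/[CH:1]=[N:7]/c1ccc(OC(F)(F)F)cc1>>[CH2:9]=[O:8].C[CH2:1][NH:7]c1ccc(OC(F)(F)F)cc1`, and what stands at the reacting atoms on each side?

As drawn, from left to right, this step is an uncatalysed transfer of two hydrogens from an alcohol to an imine.

H9-C1 and H8-N7 form. H9-C9 and O8-H8 break. The alcohol, `[CH3:9][OH:8]`, is methanol. Its carbon is C9, which carries three hydrogens, H9 among them, and its oxygen is O8, which carries H8 and is otherwise bonded only to C9. The imine, `C/[CH:1]=[N:7]/c1ccc(OC(F)(F)F)cc1`, has a double bond between C1 and N7. C1 carries one hydrogen and a methyl group. N7 carries a benzene ring, and that ring bears a trifluoromethoxy group para to N7.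

H9 passes from C9 to C1, and H8 passes from O8 to N7. The two atoms that give up a hydrogen are neighbours in methanol, and the two atoms that take one up are neighbours in the imine. C9-O8 rises to a double bond. C1-N7 drops to a single bond.

On the product side, `[CH2:9]=[O:8]` is formaldehyde: C9 bears two hydrogens and no other group, and O8 bears no hydrogen. The other product, `C[CH2:1][NH:7]c1ccc(OC(F)(F)F)cc1`, is an amine. Its N7 bears the former H8, an ethyl group and the benzene ring. That ethyl group consists of C1 and the methyl group, and C1 bears two hydrogens, the former H9 one of them.

The geometries come from B3LYP-D3(BJ)/def2-SVP and stay the same at both levels; a reaction energy is the difference between the separate, relaxed molecules of the two sides; the energies are electronic, in the gas phase. This step's reaction energy reads -4.4 kcal/mol at B3LYP-D3(BJ)/def2-SVP and -1.3 kcal/mol at B3LYP-D3(BJ)/def2-TZVP; that is a shift of +3.1 kcal/mol. Among the 168 steps counted for this class, the same change of level shifts the reaction energy by +2.1 kcal/mol in the median, by +1.2 kcal/mol to +3.2 kcal/mol in eight of ten; this step is among those counted and lies inside that span. For a further step in this class, the estimate of the reaction energy at B3LYP-D3(BJ)/def2-TZVP is the value at B3LYP-D3(BJ)/def2-SVP plus 2.1 kcal/mol, allowing 1.1 kcal/mol (how far the span above reaches from its median); what the margin covers is the shift's spread among the counted steps, not the error of either level. On this step: -4.4 kcal/mol plus 2.1 kcal/mol gives -2.3 kcal/mol, where B3LYP-D3(BJ)/def2-TZVP gives -1.3 kcal/mol; the difference, 1.0 kcal/mol, is inside the margin.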